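Which bonds have to be made and which broken in `C=C[C:3]#[N+:2][O-:9].C[C:7](C1CC1)=[S:5]>>C=C[C:3]1=[N:2][O:9][C@@:7](C)(C2CC2)[S:5]1`? On this drawing, the list of bonds that break stays empty. The two bonds that form are C3-S5 and O9-C7.

The step drawn here, read from left to right, is a 1,3-dipolar cycloaddition of a nitrile oxide to a thiocarbonyl group.

What is each molecule? The left-hand molecule holds the chain C3, N2, O9. C3 is triply bonded to N2, N2 bears a formal positive charge, and O9, joined to N2 by a single bond, bears a formal negative charge. In the right-hand molecule, C7 is doubly bonded to S5. The new bonds go to the two ends of the chain, C3 and O9, and to the two atoms of the double bond, S5 and C7.

What sits on the reacting atoms? C3 bears a vinyl group, a two-carbon unit with a carbon-carbon double bond of its own, joined directly to C3. C7 bears a methyl group and a cyclopropyl group, a three-membered carbon ring attached through one of its carbons. N2, O9 and S5 carry no group of their own. Each of these three atoms is bonded only to other reacting atoms.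

Which end goes to which? S5 is joined to C3, and O9 is joined to C7. The drawn product therefore has the sulfur on the carbon of the former chain and the oxygen on the carbon that bears the methyl and cyclopropyl groups.

What becomes of the bonds already there? S5-C7 drops to a single bond. C3-N2, triple on the left, is drawn double on the right. The link between N2 and O9 is drawn single on both sides, and the formal charges on N2 and O9 are gone from the product.

What does the product look like? A ring closes through C3, N2, O9, C7 and S5. C3 keeps its vinyl group outside that ring, and the vinyl double bond is drawn alike on both sides. C7 now carries four different groups, O9, S5, methyl and cyclopropyl, and the product is drawn with one definite configuration at that centre.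

Which atoms make up the ring at the saddle point? A path was followed from that point down to both ends. At the saddle point the reacting atoms C3, N2, O9, C7 and S5 form a ring of five atoms.

A bond's progress is the share made of its change in Wiberg bond order from end to end of the path; the energies, electronic, in the gas phase, at B3LYP-D3(BJ)/def2-SVP, count from the complex of the two partners. This step's barrier is 9.3 kcal/mol and its reaction energy -28.7 kcal/mol. The saddle point in numbers: C3-S5 2.45 Å (bond order 0.28) and O9-C7 2.33 Å (bond order 0.20). There the two forming bonds have come 25% of their way on the mean; in its class, 72 steps computed alike, the median is 23% and eight of ten lie between 18% and 25%: this step lies at the upper edge of that span, within a point of its end. Cut in two at their median reaction energy, -35.0 kcal/mol, these steps part so: the more downhill half has its saddle points at a median of 20%, the other half at 24%: in this class the bonds have come less far at the saddle points of the more downhill steps; this step is of the less downhill half. Beside two other classes computed alike, from the most downhill on, each with its median reaction energy and the median of how far the bonds have come at its saddle points: this step's class, 72 steps: -35.0 kcal/mol, 23%; a 1,3-dipolar cycloaddition of a nitrile oxide to an alkene, 1,493 steps: -34.6 kcal/mol, 26%; a five-centre loss of nitrous acid from a nitroalkane, 46 steps: +17.8 kcal/mol, 61%. A next step of this step's class has 5 points to allow for around the class's median: eight of ten or more of its steps keep within that; less far the more downhill that next step is. On the same geometries the more reliable ωB97M-V/def2-TZVP gives this step a reaction energy of -38.8 kcal/mol. At ωB97M-V/def2-TZVP the median reaction energy for this step's class would be about -45 kcal/mol in place of -35.0 kcal/mol. At ωB97M-V/def2-TZVP the median reaction energy for the 1,3-dipolar cycloaddition of a nitrile oxide to an alkene would be about -45 kcal/mol in place of -34.6 kcal/mol.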